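`CO/[CH:6]=[CH:3]/CCC/[CH:8]=[CH:7]/[CH:5]=[CH:4]/F`

Trust the drawing only as far as it can be checked. A methoxy group sits on C6, and a fluorine sits on C4. C3 and C8 carry the two ends of a chain of three methylene groups. C6 is bonded to C3, while C4 stands three bonds away from C8, along C7 and C5. The step as drawn: `CO/[CH:6]=[CH:3]/CCC/[CH:8]=[CH:7]/[CH:5]=[CH:4]/F>>CO[C@H:6]1[C@@H:3]2CCC[C@H:8]2[CH:7]=[CH:5][C@H:4]1F`.

The step drawn here, read from left to right, is an intramolecular Diels-Alder reaction.

Now check the bonds against the drawing. In the reactant, C8-C7, C5-C4 and C3-C6 are drawn double and C7-C5 is drawn single. In the product, C8-C3 and C4-C6 are new bonds, so two bonds form. C7-C5 rises to a double bond, and C8-C7, C5-C4 and C3-C6 each drop to a single bond. C3 and C8 are already joined through the chain, so C8-C3 closes a ring. The drawn product holds a six-membered ring fused to a five-membered ring, with the fluorine and the methoxy group on neighbouring ring atoms.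

Two conventions come ahead of any number. For the energies, what follows is electronic energy at B3LYP-D3(BJ)/def2-SVP in the gas phase, with each barrier counted from the minimum at the reactant end of the path, wherever nothing else is named. For the bonds, bond orders are Wiberg bond orders in the IAO basis.

Begin with the atoms that have to meet: C8 with C3, and C4 with C6. How far apart do they stand, and at what energy? At 1% of the stretch of the path in which the bonds change, the electronic energy at B3LYP-D3(BJ)/def2-SVP in the gas phase is 15.4 kcal/mol above the minimum at the reactant end of the path, with C8-C3 at 2.59 Å (bond order 0.06), C4-C6 at 2.70 Å (0.05).

How high is the transition state that C8-C3 and C4-C6 must pass through? The calculation finds a barrier of 27.7 kcal/mol in electronic energy above the minimum at the reactant end of the path at B3LYP-D3(BJ)/def2-SVP in the gas phase. Beside it stands a barrier of 31.7 kcal/mol in electronic energy above the minimum at the reactant end of the path at ωB97M-V/def2-TZVP//B3LYP-D3(BJ)/def2-SVP in the gas phase.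

Where on the way does that transition state lie? The transition state lies at 45% of the stretch of the path in which the bonds change.

How much of their bond order have the two forming bonds gained there? The two forming bonds have made 38% of their change in bond order at the transition state, on average: by that measure (under 40% early, over 60% late) it is early; where it lies on the way, in per cent of the stretch, is another measure.

The path runs in one stage. The ring fusion at the transition state is trans.

Take the same two pairs once more, C8 with C3 and C4 with C6. Where do they stand on the product side of the saddle point? At 96% of the stretch of the path in which the bonds change, the electronic energy at B3LYP-D3(BJ)/def2-SVP in the gas phase is 8.5 kcal/mol below the minimum at the reactant end of the path, with C8-C3 at 1.66 Å (bond order 0.92), C4-C6 at 1.76 Å (0.86).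

But careful: the point at 96% of that stretch is not the path's end: its energy stands 14.2 kcal/mol above the minimum at the product end of the path. Next comes a reaction energy of -22.7 kcal/mol in electronic energy between the minima at the two ends of the path at B3LYP-D3(BJ)/def2-SVP in the gas phase.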